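`COC[C@@:7]1(C)[O:5][O:3][O:6][CH2:8]1`

What does this ring of carbons and oxygens split into, and what margin should I keep on the number for a step like it?

Start from the drawing, where a methyl group and a methoxymethyl group both sit on C7, and C8 beside it is a methylene end: `COC[C@@:7]1(C)[O:5][O:3][O:6][CH2:8]1>>[O+:6]([O-:3])=[CH2:8].COC[C:7](C)=[O:5]`.

As drawn, from left to right, this step is a cycloreversion of a primary ozonide to a carbonyl oxide and a carbonyl compound.

The left side is one molecule, `COC[C@:7]1(C)[CH2:8][O:6][O:3][O:5]1`, a five-membered ring with three oxygens in an unbroken row. In it, C7 is a stereocentre. The right side is two molecules. The carbonyl oxide `[CH2:8]=[O+:6][O-:3]` has a positive charge on O6 and a negative charge on the end atom O3. The carbonyl compound `COC[C:7](C)=[O:5]` has no stereocentre. The C8-C7 bond breaks, and the O3-O5 bond breaks. C8-O6 rises to a double bond, and O5-C7 rises to a double bond.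

By reaction energy is meant the difference between the separate, relaxed molecules of the two sides; the geometries come from B3LYP-D3(BJ)/def2-SVP and stay the same at both levels; the energies are electronic, in the gas phase.

At B3LYP/def2-SVP this step's reaction energy is -0.6 kcal/mol; at B3LYP-D3(BJ)/def2-SVP it is 4.2 kcal/mol; that is a shift of +4.8 kcal/mol; so the reaction energy changes sign with the level.

Over 31 counted steps of this class, the median shift is +4.4 kcal/mol, with eight of ten between +3.4 kcal/mol and +5.3 kcal/mol; this step, one of those counted, lies inside that span.

On a further step of the class, add 4.4 kcal/mol to the value at B3LYP/def2-SVP, and the result estimates its reaction energy at B3LYP-D3(BJ)/def2-SVP, usually to within 1.0 kcal/mol, as far as that span reaches from the median; it is the shift's spread that the margin measures: how near either level comes to the true value is another matter.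

Worked on this step, -0.6 kcal/mol plus 4.4 kcal/mol makes 3.8 kcal/mol, against 4.2 kcal/mol at B3LYP-D3(BJ)/def2-SVP, a gap of 0.4 kcal/mol, inside the margin.

How often such an estimate holds was counted on some computed cases of the class; for further cases it may hold less often.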